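Take this step: `[H]/[N:4]=[CH:6]/C.C=[CH:1][C:9](C)(O)[OH:8]>>C[C:9](O)=[O:8].C=[CH:1][CH:6](C)[NH2:4]`. Which bonds have to be made and which broken? C1-C6 forms and H8-N4 forms, while C9-C1 breaks and O8-H8 breaks. C9-O8 rises to a double bond, and C6-N4 drops to a single bond. Follow the atoms and you see H8 pass from O8 to N4, while C1 trades its partner C9 for C6. At the saddle point these reacting atoms form a ring of six atoms: C1, C6, N4, H8, O8 and C9.

Where was that saddle point found? The saddle point and the minima on both sides were optimised at B3LYP-D3(BJ)/def2-SVP in the gas phase. Every other level you meet here is a single point on those optimised structures. Some questions stand open. How high is the barrier at that level? What do the other levels give for the same saddle point? And how far does each of them lie from the level of the geometry?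

One convention before we count: unless something else is named, an energy here is an electronic energy at B3LYP-D3(BJ)/def2-SVP in the gas phase, and a barrier is counted from the separated molecules. How high, then? For the climb to this saddle point the calculation finds a barrier in electronic energy above the separated molecules at B3LYP-D3(BJ)/def2-SVP in the gas phase that comes to 36.2 kcal/mol. Next in line, by its name, is the plain version of that method with the same basis set. Here you have a barrier in electronic energy above the separated molecules at B3LYP/def2-SVP//B3LYP-D3(BJ)/def2-SVP in the gas phase that comes to 44.0 kcal/mol. The third level changes functional and basis set at once. For this saddle point it returns a barrier in electronic energy above the separated molecules at ωB97M-V/def2-TZVP//B3LYP-D3(BJ)/def2-SVP in the gas phase that comes to 48.3 kcal/mol.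

What about the step as a whole, from the left of the arrow to the right? For the two sides you get a reaction energy in electronic energy between the separate, relaxed molecules of the two sides at B3LYP-D3(BJ)/def2-SVP in the gas phase that comes to -23.8 kcal/mol. Then there is a reaction energy in electronic energy between the separate, relaxed molecules of the two sides at B3LYP/def2-SVP//B3LYP-D3(BJ)/def2-SVP in the gas phase that comes to -23.7 kcal/mol. And the third entry is a reaction energy in electronic energy between the separate, relaxed molecules of the two sides at ωB97M-V/def2-TZVP//B3LYP-D3(BJ)/def2-SVP in the gas phase that comes to -21.8 kcal/mol.

Now the open question of distance: how far does each barrier lie from the one we began with? Take the levels in the same order. Set against B3LYP-D3(BJ)/def2-SVP, B3LYP/def2-SVP//B3LYP-D3(BJ)/def2-SVP raises the barrier, counted from the separated molecules, by 7.8 kcal/mol, both in electronic energy in the gas phase. And for the remaining level, set against B3LYP-D3(BJ)/def2-SVP, ωB97M-V/def2-TZVP//B3LYP-D3(BJ)/def2-SVP raises the barrier, counted from the separated molecules, by 12.0 kcal/mol, both in electronic energy in the gas phase.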